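Notes to self, reading the groups off before anything else. In `Clc1cccc([C:4]([CH:2]=[C:10]=[O:6])=[O:5])c1` the carbon C4 bears the chlorophenyl ring and the carbonyl oxygen O5. Its neighbour C2 holds one hydrogen and is joined by a double bond to the ketene carbon C10, which carries O6. In `C[C:9](C(F)(F)F)=[O:8]` the carbon C9 bears a methyl group and a trifluoromethyl group and is double-bonded to O8. The step as drawn: `Clc1cccc([C:4]([CH:2]=[C:10]=[O:6])=[O:5])c1.C[C:9](C(F)(F)F)=[O:8]>>C[C@:9]1(C(F)(F)F)[O:5][C:4](c2cccc(Cl)c2)=[CH:2][C:10](=[O:6])[O:8]1`. Two bonds form, O5-C9 and C10-O8. In the drawing C4-C2 rises to a double bond, and O5-C4, C2-C10 and C9-O8 each drop to a single bond. The drawn product holds a six-membered ring with two ring oxygens.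

As drawn, from left to right, this step is a [4+2] cycloaddition of an alpha-oxoketene with a carbonyl compound to a 1,3-dioxin-4-one.

The forecaster judged C10 to be strongly electrophilic, so O8 should attack it easily. The forecaster reasoned that O5 would have the harder job at C9. The forecaster thought the trifluoromethyl group would make C9 a good acceptor and would also weaken O8 somewhat as a donor. The forecaster concluded that C10-O8 would change before O5-C9. The path should then run in two stages, with the ring closing in a later stage behind the saddle point. The forecaster expected a central transition state, since one bond should be nearly made and the other barely begun. The forecaster also expected a barrier set by the reactivity of the ketene and the activation from the trifluoromethyl group.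

Now the path itself. For the energies, barriers are counted from the complex of the two partners; unless something else is named they are given in electronic energy, in the gas phase, at B3LYP-D3(BJ)/def2-SVP. By bond order is meant the Wiberg bond order in the IAO basis, by charge the IAO charge.

Take O5-C9 and C10-O8: at 2% of the stretch of the path in which the bonds change the electronic energy at B3LYP-D3(BJ)/def2-SVP in the gas phase is 2.8 kcal/mol above the complex of the two partners, with O5-C9 at 2.33 Å (bond order 0.07), C10-O8 at 2.47 Å (0.05).

Where does the transition state lie? The transition state lies at 44% of the stretch of the path in which the bonds change. The blind forecast that the transition state would be central does not hold: judged by how far the bond changes have come, the transition state is early.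

And how high is it? The calculation gives a barrier in electronic energy above the complex of the two partners at B3LYP-D3(BJ)/def2-SVP in the gas phase that comes to 5.2 kcal/mol. Beside that stands a barrier in electronic energy above the complex of the two partners at ωB97M-V/def2-TZVP//B3LYP-D3(BJ)/def2-SVP in the gas phase that comes to 9.1 kcal/mol. The blind forecast of 12.0 kcal/mol for the barrier in electronic energy above the complex of the two partners at B3LYP-D3(BJ)/def2-SVP in the gas phase came out 6.8 kcal/mol too high.

Do O5-C9 and C10-O8 change together or one after the other? The blind forecast that C10-O8 would change before O5-C9 along the path does not hold: along the path O5-C9 and C10-O8 change together. O5-C9 and C10-O8 are about equally far along at the transition state. O5-C9 reaches half of its change at 65% of the stretch of the path in which the bonds change, and C10-O8 reaches half of its change at 66% of that stretch.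

What shape does the path take? The blind forecast that the path would run in two stages does not hold: the path runs in one stage.

Back to O5-C9 and C10-O8: at 97% of the stretch of the path in which the bonds change the electronic energy at B3LYP-D3(BJ)/def2-SVP in the gas phase is 17.2 kcal/mol below the complex of the two partners, with O5-C9 at 1.48 Å (bond order 0.86), C10-O8 at 1.44 Å (0.89).

The point at 97% of that stretch is not the path's end: its energy stands 6.5 kcal/mol above the minimum at the product end of the path. The step carries a reaction energy of -23.7 kcal/mol in electronic energy between the minima at the two ends of the path at B3LYP-D3(BJ)/def2-SVP in the gas phase.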